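Question: for the cycloaddition `F/[CH:7]=[CH:2]/[CH:3]=[CH2:9].O=C1C=C(Br)C(=O)[CH:1]=[CH:6]1>>O=C1C=C(Br)C(=O)[C@@H:1]2[CH2:9][CH:3]=[CH:2][C@@H:7](F)[C@H:6]12`, how high is the barrier at each of the levels applied to one set of optimised structures, and how does the number differ from level to level?

Answer. At the saddle point the reacting atoms C1, C9, C3, C2, C7 and C6 form a ring of six atoms, and its shape is exo. The diene `[CH2:9]=[CH:3]/[CH:2]=[CH:7]/F` carries fluorine on C7 and ends in the methylene carbon C9. The partner `O=C1[CH:6]=[CH:1]C(=O)C(Br)=C1` offers the C1-C6 double bond, the ring double bond that bears only hydrogens; the bromine stands on the other one. Two bonds form: C9-C1 closes at the methylene end and C7-C6 closes at the fluorinated end. Within the diene, C9-C3 drops to a single bond, C2-C7 drops to a single bond, and C3-C2 rises to a double bond. C1-C6 drops to a single bond. The product is `O=C1C=C(Br)C(=O)[C@@H:1]2[CH2:9][CH:3]=[CH:2][C@@H:7](F)[C@H:6]12`, in which a new cyclohexene ring shares the C1-C6 bond with the old ring.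

The saddle point and the minima on both sides were optimised at B3LYP-D3(BJ)/def2-SVP in the gas phase; every other level is a single point on those structures. What does the dispersion term do to the barrier? What does each of the other levels do to it? How high is the barrier at each level?

A convention comes before any energy: unless something else is named, an energy here is an electronic energy at B3LYP-D3(BJ)/def2-SVP in the gas phase, and a barrier is counted from the separated molecules.

As for the dispersion term, at B3LYP-D3(BJ)/def2-SVP, in electronic energy, the D3(BJ) dispersion term lowers the barrier, counted from the separated molecules, by 10.9 kcal/mol. Turning to the other levels, set against B3LYP-D3(BJ)/def2-SVP, M06-2X/6-31G(d)//B3LYP-D3(BJ)/def2-SVP raises the barrier, counted from the separated molecules, by 2.2 kcal/mol, both in electronic energy in the gas phase. Next, set against B3LYP-D3(BJ)/def2-SVP, PBE0-D3(BJ)/def2-TZVP//B3LYP-D3(BJ)/def2-SVP moves the barrier, counted from the separated molecules, by 0.8 kcal/mol, which counts as about the same, both in electronic energy in the gas phase. Finally, set against B3LYP-D3(BJ)/def2-SVP, ωB97M-V/def2-TZVP//B3LYP-D3(BJ)/def2-SVP raises the barrier, counted from the separated molecules, by 6.7 kcal/mol, both in electronic energy in the gas phase.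

Now the barriers themselves: with the saddle point and the minima on both sides kept as optimised at B3LYP-D3(BJ)/def2-SVP, the barrier in electronic energy above the separated molecules in the gas phase comes to 9.9 kcal/mol at B3LYP-D3(BJ)/def2-SVP, 20.8 kcal/mol at B3LYP/def2-SVP, 12.0 kcal/mol at M06-2X/6-31G(d), 10.6 kcal/mol at PBE0-D3(BJ)/def2-TZVP and 16.6 kcal/mol at ωB97M-V/def2-TZVP.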